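Which bonds have to be made and which broken? In `c1ccc([C@@H:6]([O:1][CH:2]=[CH2:4])[CH:5]=[CH2:8])nc1` the new bond is C4-C8, which forms between the two methylene ends. The bond O1-C6 breaks, and with it the oxygen leaves the carbon that bears the pyridyl ring. Around them the drawn structures shift: C2-O1 rises to a double bond, C6-C5 rises to a double bond, C4-C2 drops to a single bond, and C5-C8 drops to a single bond. The outcome is the aldehyde `O=CCC/C=C/c1ccccn1`. At the saddle point the reacting atoms form a ring of six atoms, in the chair shape.

What has to be fixed so that a barrier means anything at all? Its level, its medium, its kind of energy and its zero. Here barriers are counted from the reactant at its lowest located minimum; unless something else is named they are given in electronic energy, in the gas phase, at B3LYP-D3(BJ)/def2-SVP. The saddle point and the minima on both sides were optimised at that level alone, and every other level named below is a single point on those geometries.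

How high is the climb at the geometry's own level? The optimised structures yield a barrier in electronic energy above the reactant at its lowest located minimum at B3LYP-D3(BJ)/def2-SVP in the gas phase that comes to 25.0 kcal/mol. What does the step release there? The two sides are separated by a -21.0 kcal/mol reaction energy in electronic energy between the separate, relaxed molecules of the two sides at B3LYP-D3(BJ)/def2-SVP in the gas phase.

What does the dispersion term contribute to this number? Leaving it out yields a barrier in electronic energy above the reactant at its lowest located minimum at B3LYP/def2-SVP//B3LYP-D3(BJ)/def2-SVP in the gas phase that comes to 25.7 kcal/mol. In the calculation, at B3LYP-D3(BJ)/def2-SVP, in electronic energy, the D3(BJ) dispersion term moves the barrier, counted from the reactant at its lowest located minimum, by 0.7 kcal/mol, which counts as about the same.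

Next the basis sets, with the dispersion term kept in. What does the Pople set yield? On those geometries it brings a barrier in electronic energy above the reactant at its lowest located minimum at B3LYP-D3(BJ)/6-31G(d)//B3LYP-D3(BJ)/def2-SVP in the gas phase that comes to 23.4 kcal/mol. Set against B3LYP-D3(BJ)/def2-SVP, B3LYP-D3(BJ)/6-31G(d)//B3LYP-D3(BJ)/def2-SVP lowers the barrier, counted from the reactant at its lowest located minimum, by 1.6 kcal/mol, both in electronic energy in the gas phase. And the triple-zeta set? Here one finds a barrier in electronic energy above the reactant at its lowest located minimum at B3LYP-D3(BJ)/def2-TZVP//B3LYP-D3(BJ)/def2-SVP in the gas phase that comes to 23.1 kcal/mol. Set against B3LYP-D3(BJ)/def2-SVP, B3LYP-D3(BJ)/def2-TZVP//B3LYP-D3(BJ)/def2-SVP lowers the barrier, counted from the reactant at its lowest located minimum, by 1.9 kcal/mol, both in electronic energy in the gas phase.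

Two further levels remain. What do they say of the same saddle point? Set against B3LYP-D3(BJ)/def2-SVP, M06-2X/6-311+G(d,p)//B3LYP-D3(BJ)/def2-SVP raises the barrier, counted from the reactant at its lowest located minimum, by 7.4 kcal/mol, both in electronic energy in the gas phase. The reaction energy at this level is a -18.4 kcal/mol reaction energy in electronic energy between the separate, relaxed molecules of the two sides at M06-2X/6-311+G(d,p)//B3LYP-D3(BJ)/def2-SVP in the gas phase. Set against B3LYP-D3(BJ)/def2-SVP, ωB97X-D/def2-TZVP//B3LYP-D3(BJ)/def2-SVP raises the barrier, counted from the reactant at its lowest located minimum, by 6.1 kcal/mol, both in electronic energy in the gas phase. Beside it stands a -21.1 kcal/mol reaction energy in electronic energy between the separate, relaxed molecules of the two sides at ωB97X-D/def2-TZVP//B3LYP-D3(BJ)/def2-SVP in the gas phase.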